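`[H]/N=N\[C:5](C)=[N:1]\[NH:2][C:7](C)=O`

Bonds to make and break: C7-N1 and N2-C7, in `[H]/N=N\[C:5](C)=[N:1]\[NH:2][C:7](C)=O>>[H]/N=N\[C:5](C)=[N+:1](/[C:7](C)=O)[NH-:2]`. A carbon-nitrogen bond forms and a carbon-nitrogen bond breaks: this step and the other members of its class, steps that start from one molecule, taken from two public data sets and computed anew, share this pattern of bonds. For the class it counts which bonds change and which of them share an atom, nothing else in the molecule; no member has more than 9 non-hydrogen atoms.

The reactant is one open chain with no ring and no formal charge. At one end a hydrogen sits on a nitrogen that is double-bonded to a second nitrogen, and this second nitrogen is joined to C5. C5 also carries a methyl group and a double bond to N1. N1 has no hydrogen and is singly bonded to N2. N2 carries one hydrogen and the carbonyl carbon C7, and C7 holds a methyl group and a double bond to oxygen: an acetyl group on N2. The two bonds that change share C7, and the atoms at their other ends, N1 and N2, are directly joined to each other in the reactant. N2-C7 breaks and C7-N1 forms in the same step. The new bond in the product puts the acetyl group on N1. N1 now bears three groups, namely C5, C7 and N2, along with a formal positive charge. N2 now bears its hydrogen and a formal negative charge, and N1 is its one neighbour other than that hydrogen.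

Measured from the minimum at the reactant end of the path, the two barriers share one level, B3LYP-D3(BJ)/def2-SVP, which also gave geometries and harmonic frequencies; the gas counts as ideal, 1 atm, 298.15 K; in this class one molecule passes through the saddle point. Zero-point energy, thermal enthalpy and entropy all change on the way up; the first two changes, and minus the temperature times the third, make the electronic barrier a free energy of activation. For this step the calculation gives 59.2 kcal/mol in electronic energy and 57.7 kcal/mol in free energy: its correction is -1.5 kcal/mol. Counted over 49 of the class's steps, the correction has a median of -1.8 kcal/mol; the middle four fifths reach from -3.2 kcal/mol to -1.0 kcal/mol; the step told here lies inside that range. With 1.8 kcal/mol taken off, the electronic barrier met the barrier in free energy within 1.4 kcal/mol in at least four of five counted steps; the same serves for a further step of the class. On this step the rule predicts 57.4 kcal/mol, the calculation finds 57.7 kcal/mol, 0.3 kcal/mol away, inside the margin.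

How often such an estimate holds was counted on some computed cases of the class; for further cases it may hold less often.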